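Two bonds have to be made in `O=[C:8]=[C:6](F)F.Clc1ccccc1C[C:3]#[CH:4]>>O=[C:8]1[C:6](F)(F)[C:3](Cc2ccccc2Cl)=[CH:4]1`: C6-C3 and C8-C4. C8 carries the oxygen and C6 the two fluorines, while C3 carries the methylene group that leads to the chlorinated benzene ring and C4 carries a hydrogen. No bond is drawn as breaking: C6-C8 drops to a single bond, and C4-C3, triple on the left, is double on the right. The step drawn here, read from left to right, is a [2+2] cycloaddition of a ketene with an alkyne to a cyclobutenone.

One saddle point connects these two sides, yet its height can be quoted as several numbers. Which kind of energy is meant? From which zero is the height taken? How far apart do the quoted values lie?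

A convention has to be fixed at the outset: unless something else is named, an energy here is an electronic energy at ωB97M-V/def2-TZVP on geometries from B3LYP-D3(BJ)/def2-SVP in the gas phase and a barrier is counted from the separated molecules. On that footing the calculation finds a barrier that comes to 6.4 kcal/mol above the separated molecules, in electronic energy at ωB97M-V/def2-TZVP//B3LYP-D3(BJ)/def2-SVP in the gas phase.

The kinds of energy can now be taken in turn. With zero-point energy included, the step has a barrier that comes to 6.7 kcal/mol above the separated molecules, in electronic energy with zero-point energy at ωB97M-V/def2-TZVP//B3LYP-D3(BJ)/def2-SVP in the gas phase. Enthalpy is the next kind, and it gives the step a barrier that comes to 6.5 kcal/mol above the separated molecules, in enthalpy at ωB97M-V/def2-TZVP//B3LYP-D3(BJ)/def2-SVP in the gas phase.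

The free energy of activation is the free energy of the transition state minus that of the chosen starting point, at a stated temperature and standard state. For this step the quantity comes out as a barrier that comes to 17.6 kcal/mol above the separated molecules, in free energy (harmonic, 1 atm) at ωB97M-V/def2-TZVP//B3LYP-D3(BJ)/def2-SVP in the gas phase. The treatment of the low modes is the next choice, and it leads to a barrier that comes to 19.6 kcal/mol above the separated molecules, in free energy (low modes after Grimme, 1 atm) at ωB97M-V/def2-TZVP//B3LYP-D3(BJ)/def2-SVP in the gas phase. The standard state is the remaining choice on this route. The harmonic treatment then gives a barrier that comes to 15.7 kcal/mol above the separated molecules, in free energy (harmonic, 1 M) at ωB97M-V/def2-TZVP//B3LYP-D3(BJ)/def2-SVP in the gas phase. Beside it stands a barrier that comes to 17.7 kcal/mol above the separated molecules, in free energy (low modes after Grimme, 1 M) at ωB97M-V/def2-TZVP//B3LYP-D3(BJ)/def2-SVP in the gas phase.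

All of these values start from the separated molecules. The two partners also form a complex at the reactant end of the path, and this minimum serves as a starting point of its own. From there the calculation places a barrier that comes to 11.0 kcal/mol above the complex of the two partners, in electronic energy at ωB97M-V/def2-TZVP//B3LYP-D3(BJ)/def2-SVP in the gas phase. The same zero, taken in the free energy of the previous paragraph, yields a barrier that comes to 10.9 kcal/mol above the complex of the two partners, in free energy (harmonic, 1 M) at ωB97M-V/def2-TZVP//B3LYP-D3(BJ)/def2-SVP in the gas phase. The distance between the two zeros can be stated directly: counted from the complex of the two partners the barrier in electronic energy at B3LYP-D3(BJ)/def2-SVP in the gas phase is 7.2 kcal/mol higher than counted from the separated molecules. The depth of the complex is no sharp number here: in a double-zeta basis close partners borrow each other's basis functions, and that lowers both the complex and the transition state by a few kcal/mol against the separated molecules.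

What remains is where the step leads, and that is the ring `O=C1C=C(Cc2ccccc2Cl)C1(F)F`. The step has a reaction energy of -69.2 kcal/mol between the minima at the two ends of the path, in electronic energy at ωB97M-V/def2-TZVP//B3LYP-D3(BJ)/def2-SVP in the gas phase. The calculation also gives a reaction energy of -67.7 kcal/mol between the minima at the two ends of the path, in electronic energy at B3LYP-D3(BJ)/def2-SVP in the gas phase.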